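Notes to self on one cycloaddition: a forecast made blind, then the calculation. The forecaster could see the two drawn molecules, the product, the list of bonds that change, the level and the medium. It could see no computed energy, no optimised geometry and no bond order.

What the drawings give: partner A is `[CH2:7]=[CH:2][C:4](=[CH2:6])CC`, which bears C2, C4, C6 and C7, and partner B is `[CH2:9]=[CH:5][N+](=O)[O-]`, which bears C5 and C9. The whole reaction with its labels is `CC[C:4]([CH:2]=[CH2:7])=[CH2:6].O=[N+]([O-])[CH:5]=[CH2:9]>>CC[C:4]1=[CH:2][CH2:7][CH2:9][C@@H:5]([N+](=O)[O-])[CH2:6]1`. Partner A has an ethyl group on C4, and its four labelled carbons run C7, C2, C4, C6. Partner B has a nitro group on C5, while C9 is a plain methylene end. Two bonds form, namely C7-C9 and C6-C5, and the product `CC[C:4]1=[CH:2][CH2:7][CH2:9][C@@H:5]([N+](=O)[O-])[CH2:6]1` has a six-membered carbon ring as drawn. In the drawings C7-C2 drops to a single bond. C4-C6 drops to a single bond, and C9-C5 drops to a single bond as well. C2-C4 rises to a double bond. The nitro group ends up on the ring carbon C5, which is joined to C6.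

Now the forecast, retold briefly. The forecaster reasoned that the ethyl-bearing partner would be the electron-rich one and the nitro-bearing partner the electron-poor one. It expected that pairing to be well suited to ring closure. The forecaster argued that the nitro group would pull electron density out of C5. It therefore expected the contact at the unsubstituted ends to be the tighter of the two at the saddle point. The contact at the nitro-bearing carbon should then be the more stretched one. The forecaster thought that the nitro group would push the acceptor orbital down strongly, so that the barrier should come out under that of an unactivated pair. It also expected partner A to pay some energy for folding into a shape that can close the ring. The forecaster judged that both new contacts would still be long and the ring still open, so the saddle point should be early.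

On to the calculated structure, geometry before energy. The reacting atoms form a ring of six atoms at the exo saddle point, and the path has a single stage. For the bond between the two unsubstituted ends, the optimised saddle point has a C7-C9 distance of 2.12 Å at the transition state. The forecast of 2.10 Å for C7-C9 is 0.02 Å shorter than the calculated value and counts as a hit. At the other new contact, the one to the carbon that bears the nitro group, I find a C6-C5 distance of 2.44 Å. For this second distance, the forecast of 2.55 Å for C6-C5 is 0.11 Å longer than the calculated value and counts as a hit.

Next question: how far have the bonds come at that point? A convention to fix before any such figure: bond orders are Wiberg bond orders in the IAO basis, at B3LYP-D3(BJ)/def2-SVP. On that scale C7-C9 has made 41% of its change in bond order at the transition state, and C6-C5 has made 26% of its change in bond order. Over the pair, the two forming bonds have made 33% of their change in bond order on average. Concerning the place of the saddle point on the path: the blind forecast that the transition state would be early holds: the saddle point is early.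

Finally the height of the climb. Convention for the energies in these notes: unless something else is named, an energy here is an electronic energy at ωB97M-V/def2-TZVP on geometries from B3LYP-D3(BJ)/def2-SVP in the gas phase, and a barrier is counted from the separated molecules. A split into parts is available at the geometry level only: the 16.8 kcal/mol of electronic energy to distort partner A, the 9.5 kcal/mol of electronic energy to distort partner B and the electronic interaction energy of -17.9 kcal/mol between them add up to the barrier of 8.4 kcal/mol in electronic energy above the separated molecules at B3LYP-D3(BJ)/def2-SVP in the gas phase. With the energy refined on the same geometry, the calculation gives a barrier of 15.8 kcal/mol in electronic energy above the separated molecules at ωB97M-V/def2-TZVP//B3LYP-D3(BJ)/def2-SVP in the gas phase. The blind forecast of 15.5 kcal/mol for the barrier in electronic energy above the separated molecules at ωB97M-V/def2-TZVP//B3LYP-D3(BJ)/def2-SVP in the gas phase lies 0.3 kcal/mol under the calculated value and counts as a hit.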